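`C/[CH:9]=[CH:6]/[CH:7]=[CH2:5].O=C[C:2](Br)=[CH2:1]`

Two new single bonds have to be made, C5-C1 and C9-C2, and no bond is broken outright. The diene `[CH2:5]=[CH:7]/[CH:6]=[CH:9]/C` offers its two ends, the methylene carbon C5 and the methyl-bearing carbon C9. The alkene `[CH2:1]=[C:2](Br)C=O` offers its methylene carbon C1 and the carbon C2, which bears the bromine atom and the aldehyde group. As C5-C1 forms and C9-C2 forms, a six-membered carbocycle closes in `C[C@H:9]1[CH:6]=[CH:7][CH2:5][CH2:1][C@:2]1(Br)C=O`. Within the diene, C5-C7 drops to a single bond, C6-C9 drops to a single bond, and C7-C6 rises to a double bond. In the alkene, C1-C2 drops to a single bond. At the saddle point the reacting atoms make up a ring of six atoms, the diene is s-cis and the approach is exo. That saddle point and the minima on both sides were optimised at B3LYP-D3(BJ)/def2-SVP in the gas phase; each other level is a single point on those structures.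

How high is the barrier of this step, and how does its value depend on the level that is named with it? A convention is needed to begin with: unless something else is named, an energy here is an electronic energy at B3LYP-D3(BJ)/def2-SVP in the gas phase, and a barrier is counted from the separated molecules.

The shifts are taken level by level, starting with the one that shares its name with the level of the geometries. Set against B3LYP-D3(BJ)/def2-SVP, B3LYP/def2-SVP//B3LYP-D3(BJ)/def2-SVP raises the barrier, counted from the separated molecules, by 10.4 kcal/mol, both in electronic energy in the gas phase. Next in the sequence of names, set against B3LYP-D3(BJ)/def2-SVP, PBE0-D3(BJ)/def2-SVP//B3LYP-D3(BJ)/def2-SVP lowers the barrier, counted from the separated molecules, by 1.7 kcal/mol, both in electronic energy in the gas phase. With the other basis set, set against B3LYP-D3(BJ)/def2-SVP, PBE0-D3(BJ)/def2-TZVP//B3LYP-D3(BJ)/def2-SVP raises the barrier, counted from the separated molecules, by 1.1 kcal/mol, both in electronic energy in the gas phase. Two levels remain. Set against B3LYP-D3(BJ)/def2-SVP, ωB97M-V/def2-TZVP//B3LYP-D3(BJ)/def2-SVP raises the barrier, counted from the separated molecules, by 7.9 kcal/mol, both in electronic energy in the gas phase. Finally, set against B3LYP-D3(BJ)/def2-SVP, ωB97X-D/def2-TZVP//B3LYP-D3(BJ)/def2-SVP raises the barrier, counted from the separated molecules, by 7.4 kcal/mol, both in electronic energy in the gas phase.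

What, then, are the barriers themselves? For this exo saddle point, on the geometries optimised at B3LYP-D3(BJ)/def2-SVP, the saddle point's and those of the minima on both sides, the barrier in electronic energy above the separated molecules in the gas phase comes to 7.7 kcal/mol at B3LYP-D3(BJ)/def2-SVP, 18.1 kcal/mol at B3LYP/def2-SVP, 6.0 kcal/mol at PBE0-D3(BJ)/def2-SVP, 8.8 kcal/mol at PBE0-D3(BJ)/def2-TZVP, 15.6 kcal/mol at ωB97M-V/def2-TZVP and 15.1 kcal/mol at ωB97X-D/def2-TZVP.

What does ring closure return at the same levels? At the level of the geometries the calculation gives a -45.9 kcal/mol reaction energy in electronic energy between the separate, relaxed molecules of the two sides at B3LYP-D3(BJ)/def2-SVP in the gas phase. The single point that comes next yields a -35.0 kcal/mol reaction energy in electronic energy between the separate, relaxed molecules of the two sides at B3LYP/def2-SVP//B3LYP-D3(BJ)/def2-SVP in the gas phase. Then come a -55.5 kcal/mol reaction energy in electronic energy between the separate, relaxed molecules of the two sides at PBE0-D3(BJ)/def2-SVP//B3LYP-D3(BJ)/def2-SVP in the gas phase and a -48.7 kcal/mol reaction energy in electronic energy between the separate, relaxed molecules of the two sides at PBE0-D3(BJ)/def2-TZVP//B3LYP-D3(BJ)/def2-SVP in the gas phase. The remaining two single points furnish a -47.1 kcal/mol reaction energy in electronic energy between the separate, relaxed molecules of the two sides at ωB97M-V/def2-TZVP//B3LYP-D3(BJ)/def2-SVP in the gas phase and a -44.7 kcal/mol reaction energy in electronic energy between the separate, relaxed molecules of the two sides at ωB97X-D/def2-TZVP//B3LYP-D3(BJ)/def2-SVP in the gas phase.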